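`[RhH:3]<-1(<-[P](C(C)C)(C(C)C)C(C)C)(<-[C-]#[O+])(<-[CH2:2]=[CH:4]1[C@@](N)(C(O)=O)CCCCN)<-[C-]#[O+]`

The organic partner is a lysine whose alpha carbon carries a vinyl group, and it sits side-on on Rh3 through its alkene carbons C2 and C4. Here is the whole step, alpha-vinyl lysine on a rhodium hydride going over to a rhodium alkyl: `[RhH:3]<-1(<-[P](C(C)C)(C(C)C)C(C)C)(<-[C-]#[O+])(<-[CH2:2]=[CH:4]1[C@@](N)(C(O)=O)CCCCN)<-[C-]#[O+]>>[Rh:3](<-[P](C(C)C)(C(C)C)C(C)C)([C@@H:4]([C@@](CCCCN)(N)C(O)=O)[CH3:2])(<-[C-]#[O+])<-[C-]#[O+]`

Both energies and geometries rest on OrbMol v2, a neural network potential.

First, I read the metal. At the start Rh3 carries triisopropylphosphine and two carbon monoxide ligands. H3 sits on the metal too, as a hydride beside the alkene. The alpha carbon holds an amine, a carboxylic acid and a chain of methylene groups ending in a second amine. None of those groups touches rhodium in the drawing, and the alpha carbon keeps all its substituents from start to end.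

Now for the atoms that move. In the drawing C2-H3 forms while Rh3-H3 and Rh3-C2 break. C2 is the terminal carbon of the alkene, and C4 is the inner one, attached to the alpha carbon. In the end drawing, C4 holds the metal and C2 has become a methyl group, while the phosphine and both carbonyls stay on Rh3. As drawn, the step is an insertion of an alkene into a rhodium-hydrogen bond that gives the branched alkyl.

The drawing leaves a few things open. How does the alkene lie against the metal-hydrogen bond at the start? The alkene starts turned across the bond from Rh3 to H3 and must line up on the way. How many ligand arrangements went into the calculation? One arrangement of the ligands was computed. Does the work reach beyond this hydrogen transfer? The other steps of the cycle were not computed.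

Now the shape, beginning with the bond that is breaking. Rh3-H3 is 1.56 Å in the reactant form and 1.62 Å in the transition structure. On the receiving side, at the saddle point C2-H3 is 1.56 Å, in the product form 1.09 Å. Rh3-C2 comes to 2.22 Å in the transition structure, and Rh3-C4 comes to 2.15 Å at the saddle. The alkene carbons tell their own story. In the reactant form C4-C2 is 1.40 Å, at the transition state 1.44 Å, in the product form 1.53 Å. Two angles finish the picture: the angle C4-Rh3-H3 measures 76° in the transition structure, and the angle Rh3-H3-C2 measures 89° at the saddle.

Energies come next, and they carry a correction. OrbMol v2 aims to copy ωB97M-V/def2-TZVPD; a small network trained at that level on like steps corrected its electronic energies. What about the vibration of the travelling hydrogen in those numbers? Zero-point energy is missing from the electronic energies, and a hydrogen moves in this step. The zero is the starting form, in gas-phase electronic energy. The path crosses a saddle point 17.4 kcal/mol above the start. The barrier rests on one initial conformer. Counted from the start, the final form is 4.7 kcal/mol lower. That same saddle gives 22.1 kcal/mol for the reverse step.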